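`C[C:7](C#N)=[N+:9]=[N-:6].C1CC[C:3](=[S:2])C1`

A methyl group and a cyano group sit on C7, the carbon of the diazo unit, and C3, doubly bonded to S2, is a member of a ring of five carbons: `C[C:7](C#N)=[N+:9]=[N-:6].C1CC[C:3](=[S:2])C1>>C[C@@:7]1(C#N)[N:9]=[N:6][C:3]2(CCCC2)[S:2]1`. As drawn, from left to right, this step is a 1,3-dipolar cycloaddition of a diazo compound to a thiocarbonyl group.

What are the two molecules on the left? `C[C:7](C#N)=[N+:9]=[N-:6]` is the diazo compound: C7 is doubly bonded to N9, N9 bears a positive formal charge, and N6, at the end of the chain, bears a negative one. `[S:2]=[C:3]1CCCC1` is cyclopentanethione, the partner that brings S2 on C3.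

What stands on the right? `C[C@@:7]1(C#N)[N:9]=[N:6][C:3]2(CCCC2)[S:2]1` is a single spiro molecule. Its new five-membered ring runs through C7, N9, N6, C3 and S2, and it shares C3 with the carbocycle.

Which bonds are new on the product side? Two bonds form: C7-S2 joins the diazo carbon to sulfur, and N6-C3 joins the end nitrogen to the thiocarbonyl carbon.

What is gone? No bond breaks as drawn. C7-N9 drops to a single bond, and S2-C3 drops to a single bond. The product side carries no formal charge on N9 or N6.

What is new at the reacting carbons? C7 is a stereocentre on the product side, drawn with one configuration, and C3 is the spiro atom.

Energies, geometries and harmonic frequencies alike come from B3LYP-D3(BJ)/def2-SVP, gas phase; both reaction energies are differences between the separate, relaxed molecules of the two sides, product side less reactant side; in this class two molecules become one; 298.15 K, every species an ideal gas at 1 atm. This step's reaction energy: -25.0 kcal/mol in electronic energy, -8.6 kcal/mol in free energy; the correction is +16.4 kcal/mol. +14.2 kcal/mol is the entropy term by itself: two freely moving molecules have become one, which trades translation and rotation for vibration; the remaining +2.2 kcal/mol of the correction comes from zero-point energy and thermal enthalpy.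

Across all classes, over 22,021 computed steps in which two molecules become one (none larger than 28 non-hydrogen atoms), around a median of +18.1 kcal/mol, four in five of the corrections lie from +16.1 kcal/mol to +19.7 kcal/mol; for a step whose class is not counted, that gives: electronic reaction energy plus 18.1 kcal/mol, margin 2.0 kcal/mol. That count is mostly of cycloadditions, though, and a whole class of any kind can lie outside its margin, often at about 15 kcal/mol. Among 71 counted steps of this class the median correction is +17.6 kcal/mol; +16.5 kcal/mol to +18.5 kcal/mol holds four in five; this step lies under that range. The class's rule gives a further step's reaction energy in free energy as its electronic reaction energy plus 17.6 kcal/mol, give or take 1.1 kcal/mol (how far that range reaches from its median); neither margin says how accurate a reaction energy is at this level: each measures the spread of the correction.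

On this step, by the count of molecules alone, -25.0 kcal/mol plus 18.1 kcal/mol gives -6.9 kcal/mol, 1.7 kcal/mol from the computed -8.6 kcal/mol: inside the count's margin of 2.0 kcal/mol. Worked with the class's median, -25.0 kcal/mol plus 17.6 kcal/mol comes to -7.4 kcal/mol, 1.2 kcal/mol from the computed -8.6 kcal/mol, outside the class's margin of 1.1 kcal/mol; the nearer estimate is the class's.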